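I begin with what the forecaster had in front of it. The forecaster could see the structures, the bonds that change, the level and the medium. It could see no number of the calculation. I start from the same drawing.

The reaction as drawn is `CC[C:9](=[O:2])[CH:10]=[C:5]=[O:3].C[C:8]#[CH:4]>>CC[c:9]1[o:2][cH:4][c:8](C)[c:5](=[O:3])[cH:10]1`. The step drawn here, read from left to right, is a [4+2] cycloaddition of an alpha-oxoketene with an alkyne to a 4H-pyran-4-one. Partner A is `CC[C:9](=[O:2])[CH:10]=[C:5]=[O:3]`, which bears O2, O3, C5, C9 and C10, and partner B is `[CH:4]#[C:8]C`, which bears C4 and C8.

I read the drawing atom by atom. In partner A, O2 is double-bonded to C9. C9 carries the ethyl group and is joined to C10. C10 bears one hydrogen and is double-bonded to C5. C5 is the ketene carbon, and it is double-bonded to O3. In partner B, C4 and C8 share the triple bond. C4 bears a hydrogen, and C8 bears the methyl group.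

Now the new connections. O2-C4 forms. C5-C8 forms. That is two new bonds, one at each end of the chain from O2 to C5. The product ring has six members. O3 stays on C5 as the ring ketone. The ethyl group stays on C9, and the methyl group stays on C8. In the drawn product, C9-C10 gains double-bond character. O2-C9 drops to a single bond, and so does C10-C5, while C4-C8 drops from a triple to a double bond. That settles what the drawing can tell me.

Next comes the forecaster's reasoning, step by step. The forecaster reasoned that C5 would be the most electrophilic site of partner A. It thought the cumulated carbonyl and the conjugated ketone would both activate that carbon. It reasoned that the alkyne would be a poor partner because its second pi bond would give little help. It expected a real climb to remain despite a strongly favourable overall energy. The forecaster inferred that C5-C8 should be the short forming bond at the saddle point because C5 would be so electrophilic. It expected O2-C4 to stay clearly longer there. A strong drive to the ring and one long bond should put the saddle point on the early side of the path.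

I turn to the calculation and take one question at a time. Energy comes first. The level is ωB97M-V/def2-TZVP//B3LYP-D3(BJ)/def2-SVP in the gas phase and the energies are given in electronic energy, unless something else is named; a barrier is counted from the separated molecules. I fix the two ends of the step. The overall balance is a reaction energy in electronic energy between the separate, relaxed molecules of the two sides at ωB97M-V/def2-TZVP//B3LYP-D3(BJ)/def2-SVP in the gas phase that comes to -55.8 kcal/mol.

Now the climb. What does it cost each partner? The 17.9 kcal/mol of electronic energy to distort partner A, the 11.9 kcal/mol of electronic energy to distort partner B and the electronic interaction energy of -13.0 kcal/mol between them add up to the barrier of 16.8 kcal/mol in electronic energy above the separated molecules at B3LYP-D3(BJ)/def2-SVP in the gas phase. Last comes a barrier of 25.5 kcal/mol in electronic energy above the separated molecules at ωB97M-V/def2-TZVP//B3LYP-D3(BJ)/def2-SVP in the gas phase, and the blind forecast of 27.0 kcal/mol for the barrier in electronic energy above the separated molecules at ωB97M-V/def2-TZVP//B3LYP-D3(BJ)/def2-SVP in the gas phase came out 1.5 kcal/mol too high, which counts as a hit.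

Now the electrons. Charges are IAO charges and bond orders are Wiberg bond orders in the IAO basis, at B3LYP-D3(BJ)/def2-SVP. Which orbital pair sits closer? The gap from the HOMO of partner B to the LUMO of partner A at B3LYP-D3(BJ)/def2-SVP, 5.7 eV, is smaller than the gap from the HOMO of partner A to the LUMO of partner B at B3LYP-D3(BJ)/def2-SVP, 8.3 eV. I follow the charge across. Partner B has given up 0.15 e of charge at the transition state, and partner A has taken up 0.15 e of charge at the transition state.

Now the geometry of the saddle point. It is a true saddle, with a single imaginary frequency of 421i cm-1. I take the carbon-carbon bond. The finished ring has a C5-C8 distance of 1.48 Å at the product end of the path. The optimised saddle point has a C5-C8 distance of 2.14 Å at the transition state, and the forecast of 2.10 Å for C5-C8 came out 0.04 Å too short, which counts as a hit.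

I move to the oxygen end. The finished ring has an O2-C4 distance of 1.36 Å at the product end of the path. The optimised saddle point shows an O2-C4 distance of 2.19 Å at the transition state, and the forecast of 2.45 Å for O2-C4 came out 0.26 Å too long.

Lengths are done. I go on to the bond orders. The two new bonds stand at a bond order of 0.31 for C5-C8 and a bond order of 0.20 for O2-C4. The old chain of partner A shows a bond order of 1.21 for C9-C10, a bond order of 1.62 for O2-C9 and a bond order of 1.46 for C10-C5.

How far along the path is this point? C5-C8 has made 30% of its change in bond order, and O2-C4 has made 17% of its change in bond order. The two forming bonds have made 23% of their change in bond order on average. The blind forecast that the transition state would be early holds: the saddle point is early.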